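`C/[N:3]=[C:9](\c1ccccc1F)[O:8][c:5]1ccccc1`

A methyl group sits on N3 and a fluorophenyl ring on C9 in the reaction `C/[N:3]=[C:9](\c1ccccc1F)[O:8][c:5]1ccccc1>>C[N:3]([C:9](c1ccccc1F)=[O:8])[c:5]1ccccc1`. The molecule on the left is an imidate: N3 is joined to C9 by a double bond, and C9 holds O8 by a single bond. O8 is bonded in turn to C5, a carbon of a phenyl ring that bears no substituent besides O8. Both ring neighbours of C5 carry hydrogen. On the ring attached to C9, the fluorine stands on a carbon directly beside the one bonded to C9. N3 carries no hydrogen. One molecule goes in and one comes out, an isomer of the first, and the phenyl ring is what moves: it travels from oxygen to nitrogen. The C5-O8 bond breaks, and C5 takes up N3 in the new C5-N3 bond. O8 then belongs to C9 alone: O8-C9 rises to a double bond, and C9-N3 drops to a single bond. The product is a tertiary amide, with O8 as its carbonyl oxygen and three carbon groups on N3.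

We have computed 36 reactions of this reaction's class ourselves and counted them into a card (the numbers of one class's reactions, counted together); as drawn, each of them is a Chapman rearrangement; these reactions all start from an aryl or pyridin-2-yl N-methylimidate, a phenyl acetimidate with an aryl or furyl group on nitrogen, or phenyl N-(3-methoxyphenyl)formimidate, with a second aromatic ring on the imidoyl carbon, on the ring that shifts or on nitrogen. The level is ωB97M-V/def2-TZVP//B3LYP-D3(BJ)/def2-SVP in the gas phase, the energies are electronic, and a barrier counts from the minimum at the reactant end of the path. The barriers on the card centre on a median of 41.0 kcal/mol and, for eight of ten, stay between 39.4 kcal/mol and 44.5 kcal/mol. The card's test on itself: each member is left out in turn and given the median of the others; the mean absolute error is 1.8 kcal/mol, and 53% of the estimates lie within two kcal/mol. For this reaction the estimate, the median of the other members, is 40.8 kcal/mol. Computed, this reaction's barrier comes to 41.4 kcal/mol. Among the card's barriers this one lies inside the span that holds eight of ten. By 0.6 kcal/mol the estimate is too low: a miss smaller than the card's mean error, 1.8 kcal/mol. At the saddle point, C5-N3: between 1.81 Å and 1.89 Å in eight of ten of the card's reactions, 1.84 Å by the card's estimate, 1.82 Å in the calculation; C5-O8: between 1.69 Å and 1.79 Å in eight of ten of the card's reactions, 1.71 Å by the card's estimate, 1.69 Å in the calculation.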